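The forecaster thought first of an acetyl group walking from one carbon to its neighbour while an enone folds shut. The starting material is `C=C(C)C(=O)C(C)=O`, and the labelled reaction is `C[C:7](=O)[C:1](=O)[C:4](C)=[CH2:5]>>C[C:7](=O)[C:4]1(C)[C:1](=O)[CH2:5]1`. Read off the drawing: C1 is the carbonyl carbon next to the alkene, C7 is the acetyl carbonyl carbon, C4 is the alkene carbon that carries the methyl group, and C5 is the methylene end. C1-C7 breaks. C7-C4 forms. C1-C5 forms, and with it a three-membered ring of C1, C4 and C5 appears in the product `CC(=O)C1(C)CC1=O`.

The forecaster reasoned that the reactant has its alkene and both carbonyl groups in one conjugated chain, and that the product gives this up for a small ring ketone with a quaternary carbon. It reasoned that the step should therefore cost energy overall. From that cost the forecaster concluded that the transition state should be late. The forecaster mistakenly judged the acetyl group to be a poor migrating group, with nothing on the bridging carbon that could help it across, whereas acyl groups generally migrate well, helped by their own C=O. On both counts the forecaster expected a very high barrier. For the geometry, it thought that the bond being lost between the two carbonyl carbons would already be stretched a long way. The new bond from the acetyl carbon to the alkene carbon was expected to be the shorter of the two, though it should still fall short of a normal single bond.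

Now to the optimised saddle point, where the reacting atoms form a ring of four atoms. The departing acetyl carbon comes into view with C1-C7 at 1.83 Å at the transition state, against C1-C7 at 1.56 Å at the reactant end of the path. On this breaking bond, the blind forecast of 2.15 Å for C1-C7 at the transition state is 0.32 Å longer than the calculated value. At the receiving carbon the calculation finds C7-C4 at 2.31 Å, to be set beside C7-C4 at 1.51 Å at the product end of the path. The blind forecast of 1.95 Å for C7-C4 at the transition state is 0.36 Å shorter than the calculated value. The ring closure shows C1-C5 at 1.62 Å.

How far has each bond come? For what comes next, charges are IAO charges and bond orders are Wiberg bond orders in the IAO basis, at B3LYP-D3(BJ)/def2-SVP. C1-C5 stands at 73% of its change in bond order at the transition state, and C1-C7 stands at 49% of its change in bond order. C7-C4 stands at 21% of its change in bond order. The three forming and breaking bonds have made 47% of their change in bond order on average. As for where the saddle point lies on the way from reactant to product, the blind forecast that the transition state would be late does not hold: the transition state is central.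

That leaves the price of the step. A word on bookkeeping: energies are given in electronic energy at M06-2X/def2-TZVP//B3LYP-D3(BJ)/def2-SVP in the gas phase, unless something else is named, and a barrier is counted from the minimum at the reactant end of the path. The two ends of the path are separated by a 14.5 kcal/mol reaction energy in electronic energy between the minima at the two ends of the path at M06-2X/def2-TZVP//B3LYP-D3(BJ)/def2-SVP in the gas phase. The climb to the saddle point comes out as an 81.7 kcal/mol barrier in electronic energy above the minimum at the reactant end of the path at M06-2X/def2-TZVP//B3LYP-D3(BJ)/def2-SVP in the gas phase. Regarding that height, the blind forecast of 55.0 kcal/mol for the barrier in electronic energy above the minimum at the reactant end of the path at M06-2X/def2-TZVP//B3LYP-D3(BJ)/def2-SVP in the gas phase lies 26.7 kcal/mol under the calculated value.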